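`CO[C:1](=[CH2:9])/[CH:2]=[CH:6]/C.NC(=O)[CH:3]=[CH2:7]`

In the structures as drawn, a methoxy group sits on C1, next to the methylene end C9, and a methyl group sits on C6. The carbamoyl group sits on C3 of the other molecule, and C7 is the methylene end of that alkene. The step is drawn as `CO[C:1](=[CH2:9])/[CH:2]=[CH:6]/C.NC(=O)[CH:3]=[CH2:7]>>CO[C:1]1=[CH:2][C@H:6](C)[CH2:7][C@H:3](C(N)=O)[CH2:9]1`. As drawn, from left to right, this step is a Diels-Alder reaction. The new bonds are C9-C3 and C6-C7. C1-C2 rises to a double bond. C9-C1 and C2-C6 drop to a single bond, and so does C3-C7. The reacting atoms form a ring of six atoms at the transition state, which is endo with respect to the carbamoyl group.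

From the structures one would expect the methyl group on C6 to slow the step slightly at the forming C6-C7 bond. The forecaster reasoned that the methoxy group and the amide would form a donor-acceptor pair that should lower the barrier against an unactivated case. It concluded that a moderately activated partner should set the height of the climb. The forecaster expected a strong release of energy from trading two pi bonds for two sigma bonds. It thought that closing the ring and losing the conjugation of the methoxy-bearing alkene with the second alkene would reduce that gain somewhat.

How high is the barrier? From here on, the level is ωB97M-V/def2-TZVP//B3LYP-D3(BJ)/def2-SVP in the gas phase, the energies are given in electronic energy and a barrier is counted from the separated molecules, unless something else is named. The calculation gives a barrier of 19.7 kcal/mol at ωB97M-V/def2-TZVP//B3LYP-D3(BJ)/def2-SVP in the gas phase, in electronic energy, above the separated molecules. The blind forecast of 19.0 kcal/mol for the barrier in electronic energy above the separated molecules at ωB97M-V/def2-TZVP//B3LYP-D3(BJ)/def2-SVP in the gas phase was 0.7 kcal/mol too low, which counts as a hit.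

The count can also start from the complex that the two molecules form, and this zero yields a barrier of 22.9 kcal/mol at ωB97M-V/def2-TZVP//B3LYP-D3(BJ)/def2-SVP in the gas phase, in electronic energy, above the complex of the two partners. The two zeros can also be compared at the level of the geometries. Counted from the complex of the two partners the barrier in electronic energy at B3LYP-D3(BJ)/def2-SVP in the gas phase is 6.2 kcal/mol higher than counted from the separated molecules. The depth of the complex is no sharp number here: in a double-zeta basis close partners borrow each other's basis functions, and that lowers both the complex and the transition state by a few kcal/mol against the separated molecules.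

Next the method for the energy changes while the structures stay as they are. With the saddle point and the minima on both sides kept as optimised at B3LYP-D3(BJ)/def2-SVP, the barrier in electronic energy above the separated molecules in the gas phase comes to 12.1 kcal/mol at B3LYP-D3(BJ)/def2-SVP, 12.1 kcal/mol at B3LYP-D3(BJ)/6-31G(d), 17.1 kcal/mol at M06-2X/6-311+G(d,p) and 19.7 kcal/mol at ωB97M-V/def2-TZVP. The first comparison concerns the basis set. In electronic energy in the gas phase, the change from B3LYP-D3(BJ)/def2-SVP to B3LYP-D3(BJ)/6-31G(d)//B3LYP-D3(BJ)/def2-SVP moves the barrier, counted from the separated molecules, by 0.0 kcal/mol: the two values count as about the same. The second concerns the functional and the basis set at once. In electronic energy in the gas phase, the change from B3LYP-D3(BJ)/def2-SVP to M06-2X/6-311+G(d,p)//B3LYP-D3(BJ)/def2-SVP raises the barrier, counted from the separated molecules, by 5.0 kcal/mol.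

Last comes the medium, with two continuum models for each of two solvents. At B3LYP-D3(BJ)/def2-SVP, in electronic energy, a conductor-like polarizable continuum model of toluene in place of the gas phase raises the barrier, counted from the separated molecules, by 1.1 kcal/mol, and at B3LYP-D3(BJ)/def2-SVP, in electronic energy, the SMD (solvation model based on density) continuum model of toluene in place of the gas phase raises the barrier, counted from the separated molecules, by 1.6 kcal/mol. At B3LYP-D3(BJ)/def2-SVP, in electronic energy, a conductor-like polarizable continuum model of acetonitrile in place of the gas phase raises the barrier, counted from the separated molecules, by 2.1 kcal/mol, and at B3LYP-D3(BJ)/def2-SVP, in electronic energy, the SMD (solvation model based on density) continuum model of acetonitrile in place of the gas phase raises the barrier, counted from the separated molecules, by 2.1 kcal/mol.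

The path ends in the ring `COC1=C[C@H](C)C[C@H](C(N)=O)C1`. The step has a -36.9 kcal/mol reaction energy at ωB97M-V/def2-TZVP//B3LYP-D3(BJ)/def2-SVP in the gas phase, in electronic energy, between the minima at the two ends of the path. It also has a -33.1 kcal/mol reaction energy at B3LYP-D3(BJ)/def2-SVP in the gas phase, in electronic energy, between the minima at the two ends of the path. The calculation further yields a -45.3 kcal/mol reaction energy at ωB97M-V/def2-TZVP//B3LYP-D3(BJ)/def2-SVP in the gas phase, in electronic energy, between the separate, relaxed molecules of the two sides. The blind forecast of -34.0 kcal/mol for the reaction energy in electronic energy between the separate, relaxed molecules of the two sides at ωB97M-V/def2-TZVP//B3LYP-D3(BJ)/def2-SVP in the gas phase was 11.3 kcal/mol too high.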